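`N#Cc1cccc([C:3]#[N+:9][CH2-:8])c1.CN(C)C(=O)[C:7]#[N:1]`

Which bonds have to be made and broken between C3, C7, C8 and N1? You read them from the reaction as drawn: `N#Cc1cccc([C:3]#[N+:9][CH2-:8])c1.CN(C)C(=O)[C:7]#[N:1]>>CN(C)C(=O)[C:7]1=[N:1][CH2:8][N:9]=[C:3]1c1cccc(C#N)c1`. As drawn, from left to right, this step is a 1,3-dipolar cycloaddition of a nitrile ylide to a cyano group. Take the left side, where you have two molecules. One is the nitrile ylide, `[CH2-:8][N+:9]#[C:3]c1cccc(C#N)c1`: its chain runs from C3 through N9 to C8, with a triple bond at C3, the formal plus charge on N9 and the formal minus charge on C8, a methylene end. What sits on C3? An aryl ring, and that ring carries a cyano group of its own, meta to C3. The other molecule is `CN(C)C(=O)[C:7]#[N:1]`, and its cyano group, C7-N1, is the one that reacts. C7 bears the carbonyl carbon of a dimethylamide group, while N1 is the bare end of the cyano group. What stands on the right? One molecule, `CN(C)C(=O)[C:7]1=[N:1][CH2:8][N:9]=[C:3]1c1cccc(C#N)c1`. Which bonds are new? C3-C7 forms between the ylide's aryl-bearing carbon and the cyano carbon, and C8-N1 forms between the methylene end and the cyano nitrogen. And which bonds are gone? None breaks outright: C7-N1 is drawn triple on the left and double on the right, and the ylide's triple bond is likewise drawn double on the right. The product holds a five-membered ring with two nitrogen atoms, one methylene carbon between them. Does the right side carry formal charges? You find none there. Both reaction energies are taken between the separate, relaxed molecules of the two sides, the reactant side's energy being taken off the product side's; in this class two molecules become one; the geometries, the harmonic frequencies and the energies all come from one level, B3LYP-D3(BJ)/def2-SVP in the gas phase. A correction of +5.2 kcal/mol leads from this step's reaction energy of -64.7 kcal/mol in electronic energy to -59.5 kcal/mol with zero-point energy. The correction is a change in zero-point energy, the energy that every vibration keeps even at absolute zero: one molecule made from two has more vibrations than the two had together. Whatever the class, over 30,156 computed steps in which two molecules become one, the largest with 28 non-hydrogen atoms, the median of the corrections is +4.5 kcal/mol and four in five fall between +3.4 kcal/mol and +5.6 kcal/mol; where no class is known, the rule by the count of molecules serves: add 4.5 kcal/mol to the electronic reaction energy and keep a margin of 1.1 kcal/mol. That margin comes from the classes counted, most of them cycloadditions, and holds less often outside them. +5.3 kcal/mol is the median correction of 54 counted steps of this one class; four in five of them lie from +5.0 kcal/mol to +5.9 kcal/mol; this step lies inside that range. For a further step of the class: add 5.3 kcal/mol to its electronic reaction energy to obtain the one with zero-point energy; margin 0.6 kcal/mol (how far that range reaches from its median: at least four in five of the counted steps stay within that margin); the margins told here describe the correction's spread, not the reaction energy's accuracy. On this step the rule by the count of molecules gives -60.2 kcal/mol against -59.5 kcal/mol computed: 0.7 kcal/mol apart, inside the count's margin of 1.1 kcal/mol. Worked with the class's median, -64.7 kcal/mol plus 5.3 kcal/mol comes to -59.4 kcal/mol, which lies 0.1 kcal/mol from the computed -59.5 kcal/mol, inside the class's margin of 0.6 kcal/mol; here the class's rule comes nearer.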